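`C[C:1](F)=[CH2:3].C[C:9](=[O:10])[O:4][OH:7]>>C[C@@:1]1(F)[CH2:3][O:7]1.C[C:9]([OH:10])=[O:4]`

`C[C:1](C)=[CH2:3].C[C:9](=[O:10])[O:4][OH:7]>>C[C:1]1(C)[CH2:3][O:7]1.C[C:9]([OH:10])=[O:4]`

One class holds both reactions shown: taken from left to right as drawn, either one is an epoxidation of an alkene by a peracid (the Prilezhaev reaction).

Both the fluoro member and the methyl member have peracetic acid on the left-hand side and acetic acid on the right-hand side. Beside the peracid stands an alkene with a methylene end, C3, double-bonded to C1. Beside the acetic acid stands an epoxide, a three-membered ring of C1, C3 and O7. In each reaction the right-hand side has three bonds that the left-hand side lacks: C3-O7, C1-O7 and H7-O10. Gone are O7-O4 and O7-H7. C3-C1 drops to a single bond, as does C9-O10, and O4-C9 rises to a double bond. The one group changed is a fluorine atom in the fluoro member and a methyl group in the methyl member. It sits directly on C1, an atom whose bonds change: on a carbon of the double bond on the left-hand side, on a ring carbon on the right-hand side.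

One definition serves both members: right-hand side less left-hand side, taken between the separate, relaxed molecules of the two sides; only the medium changes; the reaction energies stay electronic and at B3LYP-D3(BJ)/def2-SVP; reaction energies are ranked with their signs, the more negative being the lower, and not ranked at 1.0 kcal/mol or less apart; in the solvent model no structure is relaxed again: reactants and products stand as optimised in the gas phase.

The reaction energies in the gas phase are -51.4 kcal/mol (the fluoro member) and -49.0 kcal/mol (the methyl member); the two differ by 2.4 kcal/mol, with the fluoro member the lower.

In a conductor-like polarizable continuum model of toluene, -52.8 kcal/mol is computed as the reaction energy of the fluoro member, -50.5 kcal/mol as that of the methyl member; the fluoro member's reaction energy is the lower of the two, by 2.3 kcal/mol.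

Subtracting the fluoro member's reaction energy from the methyl member's gives the energy of a formal exchange: the methyl member's reaction forwards, the fluoro member's backwards.

As the medium changes, the fluoro member's reaction energy shifts by -1.4 kcal/mol, the methyl member's by -1.5 kcal/mol; the difference reads +2.4 kcal/mol in the gas phase and +2.3 kcal/mol in the conductor-like model of toluene and so changes by 0.1 kcal/mol.

The count for this class covers 570 pairs built from 412 reactions: by size, reaction energies shift by 1.5 kcal/mol in the median and differences change by 0.2 kcal/mol; eight in ten differences change by no more than 0.5 kcal/mol; ranking is possible in the gas phase for 314 pairs: in the conductor-like model of toluene the ranking comes out the same in 302, opposite in none, too close to call in 12; that count includes this pair.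

Looking ahead to the next pair of this class, estimate the difference in the conductor-like model of toluene by the one in the gas phase; eight times out of ten the two lie within 0.5 kcal/mol; in 302 of the 314 ranked pairs the lower member stays the same; the 0.2 kcal/mol of a difference compares with 1.5 kcal/mol for a reaction energy on its own: at least double; the 0.5 kcal/mol reflects how the differences scatter, not how accurate the continuum model is.

This pair: a change of 0.1 kcal/mol in the difference, within the 0.5 kcal/mol that covers eight pairs in ten; the fluoro member stays the lower member, in the gas phase and in the conductor-like model of toluene.

How often such an estimate holds was counted on some computed cases of the class; for further cases it may hold less often.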